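Which bonds have to be made and broken in `C[C:3]#[N+:7][C-:9](c1cccc(C#N)c1)[CH:10]=[C:4](C)[CH3:6]>>C/[CH:3]=[N:7]/[C:9](c1cccc(C#N)c1)=[CH:10]\[C:4](C)=[CH2:6]`, and what does each molecule look like?

H6-C3 has to form and H6-C6 has to break, and H6 passes from C6 to C3. The step drawn here, read from left to right, is a [1,6] shift of hydrogen from a methyl group, cis to the dipole on the far carbon of the vinyl group, to the nitrile carbon of a C-vinyl nitrile ylide, giving a 2-azatriene. Take the reactant first, `C[C:3]#[N+:7][C-:9]([CH:10]=[C:4](C)[CH3:6])c1cccc(C#N)c1`, and follow the chain that links the two ends of the shift: C3, N7, C9, C10, C4, C6, six atoms in all. C3 has no hydrogen here. It carries a methyl group and is triple-bonded to N7, and N7 bears a formal positive charge. The formal negative charge stands on C9, the next atom along the chain. C9 also carries a phenyl ring with a cyano group in the meta position. C10 has one hydrogen and is double-bonded to C4. C4 holds two methyl groups, and one of them is C6, with H6 among its three hydrogens.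

Now the product, `[CH2:6]=[C:4](C)/[CH:10]=[C:9](\[N:7]=[CH:3]\C)c1cccc(C#N)c1`, which has no formal charges. C3 holds the former H6 and its methyl group, and a double bond joins C3 to N7. C6 has two hydrogens left and is a methylene end, and C6-C4 rises to a double bond. C4-C10 drops to a single bond. C10-C9 rises to a double bond, and the aryl-bearing C9 is now a carbon of that double bond, with C10 keeping its one hydrogen.

A barrier is counted from the reactant at its lowest located minimum; the geometries are those optimised in the gas phase, and a solvent model enters by single-point energies on them; one level serves throughout, B3LYP-D3(BJ)/def2-SVP, and the energies are electronic. For this step a barrier of 12.0 kcal/mol in a conductor-like polarizable continuum model of acetonitrile stands beside one of 12.5 kcal/mol in the SMD (solvation model based on density) continuum model of acetonitrile: the change of model shifts the barrier by +0.5 kcal/mol. In the class as counted, 166 steps, this change of model moves the barrier by +0.6 kcal/mol in the median; +0.5 kcal/mol to +0.8 kcal/mol covers eight of ten steps; this step, itself counted, lies at the lower edge of that span. When a further step of the class is taken up, add 0.6 kcal/mol to the value in the conductor-like model of acetonitrile, and the result estimates that step's barrier in the SMD model of acetonitrile; that estimate has a margin of 0.2 kcal/mol, the farthest that the span runs from its median; that margin is on the change of model alone. Carried out on this step, the rule gives 12.0 kcal/mol plus 0.6 kcal/mol, that is 12.6 kcal/mol; in the SMD model of acetonitrile the calculation finds 12.5 kcal/mol, a distance of 0.1 kcal/mol, inside the margin; with nothing added the gap would be 0.5 kcal/mol.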